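The diene `[CH2:5]=[CH:3]/[CH:8]=[CH:1]\C#N` carries a cyano group on its terminal carbon C1, while C5 at the other end is an unsubstituted methylene end. The alkene `C/[CH:2]=[CH:4]/[N+](=O)[O-]` carries a methyl group on C2 and a nitro group on C4. Two bonds form in this step: C1-C2 joins the cyano-bearing carbon to the methyl-bearing carbon, and C5-C4 joins the methylene end to the nitro-bearing carbon. C8-C1, C5-C3 and C4-C2 each drop to a single bond, and C3-C8 rises to a double bond. The transition state is exo, and its reacting atoms form a ring of six atoms.

The forecaster reasoned that the nitro group on C4 should pull electron density out of the alkene and make C2 electrophilic. It reasoned that the cyano group on C1 should drain the diene as well, which would leave both partners electron-poor. The forecaster expected a wider frontier-orbital gap than in a well-matched pair and a barrier noticeably above such a case. The forecaster reasoned that trading two pi bonds for two sigma bonds should make the reaction release much energy.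

How high, then, does the saddle point stand? The level is ωB97M-V/def2-TZVP//B3LYP-D3(BJ)/def2-SVP in the gas phase and the energies are given in electronic energy, unless something else is named; a barrier is counted from the separated molecules. For the step as drawn, the calculation gives a barrier in electronic energy above the separated molecules at ωB97M-V/def2-TZVP//B3LYP-D3(BJ)/def2-SVP in the gas phase that comes to 25.2 kcal/mol. The blind forecast of 24.0 kcal/mol for the barrier in electronic energy above the separated molecules at ωB97M-V/def2-TZVP//B3LYP-D3(BJ)/def2-SVP in the gas phase lies 1.2 kcal/mol under the calculated value and counts as a hit.

This bare electronic value is only the first of several ways to quote the same saddle point. With zero-point energy included, the calculation yields a barrier in electronic energy with zero-point energy above the separated molecules at ωB97M-V/def2-TZVP//B3LYP-D3(BJ)/def2-SVP in the gas phase that comes to 27.0 kcal/mol. Enthalpy is the next kind of energy, and here the calculation arrives at a barrier in enthalpy above the separated molecules at ωB97M-V/def2-TZVP//B3LYP-D3(BJ)/def2-SVP in the gas phase that comes to 26.1 kcal/mol. Going from electronic energy to enthalpy at B3LYP-D3(BJ)/def2-SVP in the gas phase moves the barrier, counted from the separated molecules, by 0.9 kcal/mol, which counts as about the same.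

The free energy of activation is the free-energy difference between the saddle point and the separated molecules in a chosen standard state, the quantity that enters a rate expression. The harmonic treatment gives a barrier in free energy (harmonic, 1 atm) above the separated molecules at ωB97M-V/def2-TZVP//B3LYP-D3(BJ)/def2-SVP in the gas phase that comes to 40.8 kcal/mol. Treating the low modes after Grimme, the calculation reaches a barrier in free energy (low modes after Grimme, 1 atm) above the separated molecules at ωB97M-V/def2-TZVP//B3LYP-D3(BJ)/def2-SVP in the gas phase that comes to 41.2 kcal/mol. Going from electronic energy to free energy (low modes after Grimme, 1 atm) at B3LYP-D3(BJ)/def2-SVP in the gas phase raises the barrier, counted from the separated molecules, by 16.0 kcal/mol. The standard state is the remaining choice: the harmonic treatment then gives a barrier in free energy (harmonic, 1 M) above the separated molecules at ωB97M-V/def2-TZVP//B3LYP-D3(BJ)/def2-SVP in the gas phase that comes to 38.9 kcal/mol. The low modes after Grimme, in turn, give a barrier in free energy (low modes after Grimme, 1 M) above the separated molecules at ωB97M-V/def2-TZVP//B3LYP-D3(BJ)/def2-SVP in the gas phase that comes to 39.3 kcal/mol.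

What remains is the balance between the two sides of the reaction. Here the calculation places a reaction energy in electronic energy between the separate, relaxed molecules of the two sides at ωB97M-V/def2-TZVP//B3LYP-D3(BJ)/def2-SVP in the gas phase that comes to -44.8 kcal/mol. For this balance, the blind forecast of -32.0 kcal/mol for the reaction energy in electronic energy between the separate, relaxed molecules of the two sides at ωB97M-V/def2-TZVP//B3LYP-D3(BJ)/def2-SVP in the gas phase lies 12.8 kcal/mol over the calculated value.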